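The bonds to be made and broken are named by the atom labels of the reaction `O=[C:6]=[CH2:7].CS[CH:3]=[C:4]=O>>CS[C@H:3]1[C:6](=O)[CH2:7][C:4]1=O`. The step drawn here, read from left to right, is a [2+2] cycloaddition of two ketenes to a cyclobutane-1,3-dione. One molecule is ketene, `[CH2:7]=[C:6]=O`, in which C6 carries the oxygen and is doubly bonded to the methylene end C7. The other, `CS[CH:3]=[C:4]=O`, has the same cumulated arrangement, with C4 carrying the oxygen and C3 bearing a methylthio group and one hydrogen. Two bonds form: C7-C4 joins the methylene end of ketene to the oxygen-bearing carbon of the other molecule, and C6-C3 joins the oxygen-bearing carbon of ketene to the sulfur-bearing carbon. C7-C6 drops to a single bond, and C3-C4 drops to a single bond. The product `CS[CH:3]1[C:6](=O)[CH2:7][C:4]1=O` has a four-membered ring in which C3 is not a stereocentre; its stereo mark in the reaction drawing arises only from the atom labels. Each barrier stands above the separated molecules; a solvent model enters by single points alone, on the geometries optimised in the gas phase; all barriers rest on electronic energies from B3LYP-D3(BJ)/def2-SVP. For this step a barrier of 13.1 kcal/mol in the gas phase stands beside one of 6.8 kcal/mol in a conductor-like polarizable continuum model of acetonitrile; that makes a shift of -6.3 kcal/mol. With 45 steps of this class counted, the shift of the barrier has -4.7 kcal/mol as its median and -6.5 kcal/mol to -3.3 kcal/mol as the span of eight in ten; this step is not one of the counted; it lies within that span. For a further step that belongs to this class, the barrier in the conductor-like model of acetonitrile is estimated as the one in the gas phase less 4.7 kcal/mol; that estimate has a margin of 1.8 kcal/mol (so far does the span reach from its median); such a margin leaves the continuum model's own error aside. This step's barrier by the rule is 13.1 kcal/mol less 4.7 kcal/mol, which is 8.4 kcal/mol, while the conductor-like model of acetonitrile gives 6.8 kcal/mol, and that leaves 1.6 kcal/mol, inside the margin; had nothing been taken off, 6.3 kcal/mol would lie between the two.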